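On the reacting atoms of `C/[CH:2]=[CH:3]/O[CH:4]=[O:6]>>C[CH:2]1[O:6][CH:4]2O[CH:3]21`, a methyl group and a hydrogen sit on C2; C3, double-bonded to C2, bears a hydrogen and the linking oxygen of an ester; that oxygen joins C3 to C4, the formyl carbon, which carries a hydrogen and the double-bonded O6. In this step, as in every member of its class, a carbon-carbon bond forms, a carbon-oxygen bond forms, a carbon-carbon double bond becomes a single bond and a carbon-oxygen double bond becomes a single bond; the members are steps that start from one molecule, all from a public data set and recomputed here. For the class it counts which bonds change and which of them share an atom, nothing else in the molecule; no member has more than 9 non-hydrogen atoms.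

What is the reactant? It is a single molecule, the formate ester of an enol. One oxygen stands between its two double bonds, with C3 and C4 on either side of that oxygen and C2 and O6 at the outer ends.

Between which atoms do the new bonds run? C4-C3 forms between the formyl carbon and the alkene carbon that bears the linking oxygen. C2-O6 forms between the carbon with the methyl group and the carbonyl oxygen. C3-C2 drops to a single bond, and C4-O6 drops to a single bond.

What is new in the product? It has two rings that share the C4-C3 bond: a three-membered ring closed by the linking oxygen and a four-membered ring closed by O6. C2 now bears O6, and C4 bears two oxygens and a hydrogen.

Counted from the minimum at the reactant end of the path: electronic energies, gas phase, geometries from B3LYP-D3(BJ)/def2-SVP throughout. -2.4 kcal/mol: by so much this step's barrier moves from M06-2X/def2-TZVP, 81.8 kcal/mol, to ωB97M-V/def2-TZVP, 79.4 kcal/mol. Eight of ten of the 118 steps of its class computed alike show a move between -2.7 kcal/mol and -0.7 kcal/mol, with a median of -1.8 kcal/mol: this step lies inside that span. For a next step of this class computed alike, add the class's median to its barrier at M06-2X/def2-TZVP and allow 1.1 kcal/mol either way for the barrier at ωB97M-V/def2-TZVP: eight of ten or more of the counted steps lay inside. Left as it stands, this step's 81.8 kcal/mol at M06-2X/def2-TZVP lies 2.4 kcal/mol from its barrier at ωB97M-V/def2-TZVP; once the median is added the distance is 0.6 kcal/mol (the sum: 80.0 kcal/mol): within the allowance. This step is itself among the 118 steps counted.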